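In `Clc1ccccc1-[c:6]1[n:4][n:2][cH:1][n:5][n:8]1.C[C:10]#[CH:9]>>C[C:10]1=[CH:9][C@@H:1]2[N:2]=[N:4][C@@:6]1(c1ccccc1Cl)[N:8]=[N:5]2`, two bonds have to be made: C6-C10 and C1-C9. Both are carbon-carbon bonds. C1 and C6 are the two carbons of the six-membered ring, whose other four atoms are nitrogens; C6 bears the chlorophenyl group and C1 a hydrogen. In the alkyne, C10 carries the methyl group and C9 a hydrogen. No bond is drawn as broken outright. C10-C9, a triple bond in the alkyne, is a double bond in the product, where N4-N2 and N8-N5 are also drawn as double bonds and C6-N4, C6-N8, N2-C1 and N5-C1 as single bonds. As drawn, from left to right, this step is a Diels-Alder reaction of an azine with an alkyne.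

How high is the saddle point between these two ends? What number does it receive when the kind of energy changes, and what number when the zero of the count changes? The setting, unless another is named: electronic energy, ωB97M-V/def2-TZVP//B3LYP-D3(BJ)/def2-SVP, the gas phase, with a barrier measured from the separated molecules. The computed saddle point gives the step a barrier that comes to 16.6 kcal/mol in electronic energy above the separated molecules at ωB97M-V/def2-TZVP//B3LYP-D3(BJ)/def2-SVP in the gas phase. Zero-point energy is the next term, and the calculation gives a barrier that comes to 17.9 kcal/mol in electronic energy with zero-point energy above the separated molecules at ωB97M-V/def2-TZVP//B3LYP-D3(BJ)/def2-SVP in the gas phase. The enthalpy of activation is the difference in enthalpy between the saddle point and the starting state, with the thermal energy of both included. Enthalpy comes next, with a barrier that comes to 17.0 kcal/mol in enthalpy above the separated molecules at ωB97M-V/def2-TZVP//B3LYP-D3(BJ)/def2-SVP in the gas phase. Passing to free energy, the step shows a barrier that comes to 30.5 kcal/mol in free energy (harmonic, 1 atm) above the separated molecules at ωB97M-V/def2-TZVP//B3LYP-D3(BJ)/def2-SVP in the gas phase. The treatment of the low modes enters with a barrier that comes to 30.5 kcal/mol in free energy (low modes after Grimme, 1 atm) above the separated molecules at ωB97M-V/def2-TZVP//B3LYP-D3(BJ)/def2-SVP in the gas phase. The standard state is the last choice among these, and the other one gives a barrier that comes to 28.6 kcal/mol in free energy (low modes after Grimme, 1 M) above the separated molecules at ωB97M-V/def2-TZVP//B3LYP-D3(BJ)/def2-SVP in the gas phase.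

From where is the barrier counted? A second zero lies at the reactant end of the path, and on it the step has a barrier that comes to 22.0 kcal/mol in electronic energy above the complex of the two partners at ωB97M-V/def2-TZVP//B3LYP-D3(BJ)/def2-SVP in the gas phase. In free energy, the same zero brings a barrier that comes to 24.4 kcal/mol in free energy (low modes after Grimme, 1 atm) above the complex of the two partners at ωB97M-V/def2-TZVP//B3LYP-D3(BJ)/def2-SVP in the gas phase. How far apart do the two zeros lie? Counted from the complex of the two partners the barrier in electronic energy at B3LYP-D3(BJ)/def2-SVP in the gas phase is 8.1 kcal/mol higher than counted from the separated molecules. Keep basis-set superposition in mind: with a double-zeta basis, partners that sit close use each other's basis functions, so the complex and the saddle point both come out a few kcal/mol too low relative to the separated molecules.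

Where does the step lead? The step has a reaction energy that comes to -34.6 kcal/mol in electronic energy between the minima at the two ends of the path at ωB97M-V/def2-TZVP//B3LYP-D3(BJ)/def2-SVP in the gas phase. The same path has a reaction energy that comes to -32.3 kcal/mol in electronic energy between the minima at the two ends of the path at B3LYP-D3(BJ)/def2-SVP in the gas phase.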